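Two bonds have to be made and two double bonds have to give way in `O=[C:1]=[CH:7]Br.CC(C)OC[CH:8]=[O:3]>>CC(C)OC[C@@H:8]1[C@H:7](Br)[C:1](=O)[O:3]1`: C7-C8 and C1-O3 form, while C7-C1 drops to a single bond and C8-O3 drops to a single bond. The ketene `O=[C:1]=[CH:7]Br` carries a bromine and a hydrogen on C7, and its central carbon C1 stands between C7 and an oxygen, with a double bond to each. The aldehyde `CC(C)OC[CH:8]=[O:3]` has its carbonyl group at C8 and O3; C8 also bears a hydrogen and a methylene group, and that methylene group leads through an ether oxygen to an isopropyl group. Reading the labels across the arrow, each reactant gives two atoms to the new connections: C7 and C1 from the ketene, C8 and O3 from the aldehyde. C7 attaches to C8 and C1 attaches to O3, so these atoms end up in one cycle. Walking round it gives C7, C8, O3, C1 and back to C7. The product `CC(C)OC[C@H:8]1[O:3][C:1](=O)[C@H:7]1Br` holds a four-membered ring of three carbons and one oxygen, a beta-lactone. C1 retains its double bond to the oxygen outside the ring and now carries three neighbours: C7, O3 and that oxygen. O3, the carbonyl oxygen of the aldehyde, becomes the ring oxygen, bonded to C1 and C8. C7 holds bromine, hydrogen, C1 and C8, and C8 holds hydrogen, the side chain, C7 and O3, so the product as drawn has two stereocentres. Every atom of the two reactants is found in the product, and the isopropyl ether chain on C8 is carried through unchanged. How high is the barrier for this step?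

No structure was relaxed in a solvent: each number there rests on single points at the gas-phase geometries and is set against the gas phase; energies are electronic, at B3LYP-D3(BJ)/def2-SVP, the barrier counted from the complex of the two partners; 0.5 kcal/mol or less counts as about the same. The calculation finds a barrier of 23.3 kcal/mol in the gas phase for this step. In the conductor-like model acetonitrile lowers the barrier by 0.7 kcal/mol and toluene lowers it by 0.4 kcal/mol: the second counts as about the same as in the gas phase. In SMD acetonitrile lowers the barrier by 1.7 kcal/mol and toluene lowers it by 1.0 kcal/mol. Between the conductor-like model and SMD the barrier differs most for acetonitrile: by 1.0 kcal/mol, SMD's being the lower. The bromine stays on C7 throughout the step. Charges are IAO charges. As drawn, the labelled atoms are C1, the central carbon of the ketene, C7, its bromine-bearing carbon, and C8 and O3, the carbon and oxygen of the aldehyde group; at them C7-C8 and C1-O3 form, C7-C1 drops to a single bond and C8-O3 drops to a single bond. At the transition state the labelled atoms bear 0.13 e less charge, signs aside, than at the reactant end of the path. In every 100 steps computed alike whose labelled atoms bear over 0.10 e less charge, signs aside, at the transition state, acetonitrile in the conductor-like model lowers the barrier in 31, raises it in 33 and leaves it about the same in 36: this step belongs to the 31 with the lower barrier; in SMD acetonitrile lowers this step's barrier.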